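Look at which groups sit on the reacting atoms: `O=[C:1]=[CH:5]Cl.O=[C:9]=[CH:6]F>>O=[C:1]1[C@@H:5](Cl)[C:9](=O)[C@@H:6]1F`. As drawn, from left to right, this step is a [2+2] cycloaddition of two ketenes to a cyclobutane-1,3-dione. What do you have on the left? Chloroketene, in which C5 carries a chlorine and a hydrogen and is double-bonded to the ketene carbon C1, and fluoroketene, in which C6 carries a fluorine and a hydrogen and is double-bonded to the ketene carbon C9. And on the right? One four-membered ring, with C1, C5, C9 and C6 in that order round it and an oxygen double-bonded to each of C1 and C9. Which bonds are new? C5-C9 forms and C1-C6 forms. Which are gone? None breaks outright: C5-C1 drops to a single bond, and C6-C9 drops to a single bond. Each halogen-bearing ring carbon now stands between C1 and C9, and each is drawn as a stereocentre. One set of geometries, optimised at B3LYP-D3(BJ)/def2-SVP, serves both levels; each reaction energy is taken between the separate, relaxed molecules of the two sides; electronic energies in the gas phase are used throughout. At B3LYP-D3(BJ)/def2-SVP this step's reaction energy is -37.7 kcal/mol; at B3LYP-D3(BJ)/def2-TZVP it is -31.9 kcal/mol, a shift of +5.8 kcal/mol. In this class, with 52 steps counted, the shift has its median at +6.9 kcal/mol; +6.0 kcal/mol to +8.0 kcal/mol holds eight of ten; this step is not among those counted; it lies under that span. For a further step in this class, the reaction energy at B3LYP-D3(BJ)/def2-TZVP is estimated as the one at B3LYP-D3(BJ)/def2-SVP plus 6.9 kcal/mol, usually to within 1.1 kcal/mol (how far that span reaches from its median); it is the shift's spread that the margin measures: how near either level comes to the true value is another matter. This step by the rule: -37.7 kcal/mol plus 6.9 kcal/mol comes to -30.8 kcal/mol; the calculation at B3LYP-D3(BJ)/def2-TZVP has -31.9 kcal/mol; the two values lie 1.1 kcal/mol apart, inside the margin; since the margin is the span's longer side, a step beyond the end nearer the median can still lie inside it.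

How often such an estimate holds was counted on some computed cases of the class; for further cases it may hold less often.

On the same geometries the more reliable ωB97M-V/def2-TZVP gives this step a reaction energy of -37.7 kcal/mol.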